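Student: What becomes of these two molecules, atom by atom, when they join, and what does this step tell me about the next one of its kind?

Tutor: Let us start with the groups at the reacting atoms, as drawn. The first molecule is `Cl[C:7]#[N+:1][N-:6]c1ccccc1`, built on a chain of three atoms: C7, N1 and N6. C7 carries a chlorine atom and is joined to N1 by a triple bond. N1 bears a formal plus charge, and N6 bears a formal minus charge and a phenyl ring. The second molecule is `N#CC[N:4]=[CH2:3]`, in which N4 and C3 share a double bond. C3 is a methylene end with two hydrogens, and N4 carries a methylene group that bears a cyano group. The product is `N#CC[N:4]1[C:7](Cl)=[N:1][N:6](c2ccccc2)[CH2:3]1`, a neutral molecule with a ring of five atoms.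

The step drawn here, read from left to right, is a 1,3-dipolar cycloaddition of a nitrile imine to an imine.

Two bonds are new on the product side: C7-N4 forms at the chlorine-bearing end of the chain, and N6-C3 forms at the phenyl-bearing end. No bond is lost outright. N4-C3 drops to a single bond. C7-N1, triple in the first molecule, is a double bond in the product, the one double bond of the ring. The ring runs through N4, C7, N1, N6 and C3, and closes back on N4. In the product, C7 is bonded to chlorine, N1 and N4. N4 has C7, C3 and the cyano-bearing methylene group as its neighbours, and N6 has N1, C3 and the phenyl ring.

Electronic energies in the gas phase are used throughout; a reaction energy is the difference between the separate, relaxed molecules of the two sides; the geometries come from B3LYP-D3(BJ)/def2-SVP and stay the same at both levels. From M06-2X/def2-TZVP to ωB97M-V/def2-TZVP this step's reaction energy goes from -65.8 kcal/mol to -68.8 kcal/mol: a shift of -3.0 kcal/mol. Over 49 counted steps of this class, the shift has a median of -2.6 kcal/mol, eight of ten from -3.2 kcal/mol to -1.9 kcal/mol; this step is among those counted and lies inside that span. For a further step in this class, the reaction energy at ωB97M-V/def2-TZVP is estimated as the one at M06-2X/def2-TZVP less 2.6 kcal/mol, usually to within 0.7 kcal/mol, as far as that span reaches from the median; what the margin covers is the shift's spread among the counted steps, not the error of either level. For this step the rule yields -65.8 kcal/mol less 2.6 kcal/mol, that is -68.4 kcal/mol, where ωB97M-V/def2-TZVP gives -68.8 kcal/mol; the difference, 0.4 kcal/mol, is inside the margin.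

How often such an estimate holds was counted on some computed cases of the class; for further cases it may hold less often.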